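Look at the groups on the reacting atoms in `C=C/[CH:8]=[N+:4](/C)[O-:6].C[N:3]=[CH2:2]>>C=C[C@H:8]1[N:4](C)[O:6][CH2:2][N:3]1C`. As drawn, from left to right, this step is a 1,3-dipolar cycloaddition of a nitrone to an imine. What sits where? In the nitrone, C8 carries a vinyl group and one hydrogen, and it is doubly bonded to N4. N4 carries a methyl group and a formal positive charge, and O6 carries a formal negative charge. In the imine, N3 carries a methyl group, and C2 is a methylene end with two hydrogens. Which bonds change? C8-N3 forms and O6-C2 forms, while C8-N4 drops to a single bond and N3-C2 drops to a single bond. What is new in the product? It holds a ring of five atoms, the formal charges on N4 and O6 are gone, and C8 is a stereocentre bearing the vinyl group. In this class two molecules meet at the saddle point; level, geometries and harmonic frequencies: B3LYP-D3(BJ)/def2-SVP; ideal gases, 298.15 K, 1 atm each; barriers count from the separated molecules. A Gibbs free energy of activation adds to the electronic barrier the changes in zero-point energy, thermal enthalpy and, times minus the temperature, entropy. For this step the calculation gives 12.0 kcal/mol in electronic energy and 26.4 kcal/mol in free energy: its correction is +14.4 kcal/mol. Taken alone the entropy term amounts to +13.6 kcal/mol; joining two freely moving molecules into one unit at the saddle point trades translation and rotation for vibration. +15.0 kcal/mol is the median correction over 64 of the class's steps, and +14.4 kcal/mol to +15.8 kcal/mol holds four in five of them; the step told here lies at the lower end of that range. Adding 15.0 kcal/mol to the electronic barrier of each of these steps gave the one in free energy to within 0.8 kcal/mol in at least four cases in five: the margin to keep. Here: 12.0 kcal/mol plus 15.0 kcal/mol makes 27.0 kcal/mol, against 26.4 kcal/mol computed: 0.6 kcal/mol apart, inside the margin.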